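Which bonds are made and which are broken in the step `C[S@:5]([CH2:2][CH3:8])=[N:7]S(=O)(=O)c1ccccc1F>>[CH2:8]=[CH2:2].C[S:5][NH:7]S(=O)(=O)c1ccccc1F`?

The step drawn here, read from left to right, is a syn elimination of a sulfilimine over five centres, the nitrogen taking the beta hydrogen, giving an alkene and a sulfenamide.

One bond forms, H8-N7, and two break, H8-C8 and C2-S5. The five centres are H8, C8, C2, S5 and N7. The reactant `[CH3:8][CH2:2][S@@:5](C)=[N:7]S(=O)(=O)c1ccccc1F` is a sulfilimine whose sulfur, S5, carries a methyl group, an ethyl group through C2, and N7, with the link from S5 to N7 drawn double. Counted from S5, C2 is the alpha carbon and C8 the beta carbon. In that ethyl group C2 holds two hydrogens and the end carbon C8 holds three, one of them H8. N7 holds no hydrogen on this side; it bears a sulfonyl group, whose own sulfur stands on a benzene ring with a fluorine at the neighbouring ring carbon. S5 is drawn as a stereocentre with a defined configuration.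

The product side has two molecules. The first, `[CH2:8]=[CH2:2]`, is ethene, built from C2 and C8 with two hydrogens on each. C8-C2 rises to a double bond. The second, `C[S:5][NH:7]S(=O)(=O)c1ccccc1F`, is the sulfenamide, in which N7 holds the former H8 and the sulfonyl group. The link from S5 to N7 is drawn single there, and with C2 gone S5 carries no stereo mark.

In this class one molecule becomes two; each reaction energy is the difference between the separate, relaxed molecules of the two sides: what the product side has, less what the reactant side has; everything here is at B3LYP-D3(BJ)/def2-SVP in the gas phase, the geometries and harmonic frequencies too; 298.15 K, every species an ideal gas at 1 atm. This step's reaction energy: 2.4 kcal/mol in electronic energy, -12.0 kcal/mol in free energy; the correction is -14.4 kcal/mol. By itself the entropy term is -12.3 kcal/mol: each of the two products has translation and rotation of its own, where the one reactant had a single share; the rest of the correction, -2.1 kcal/mol, is zero-point energy and thermal enthalpy. Taking every class together, over 8,144 computed steps in which one molecule becomes two, none larger than 24 non-hydrogen atoms, the median correction is -15.1 kcal/mol, four in five from -17.1 kcal/mol to -13.3 kcal/mol; where no class is known, take 15.1 kcal/mol off the electronic reaction energy and keep a margin of 2.0 kcal/mol. The margin is too narrow for some kinds of splitting, though, which take off about 18 kcal/mol. For the 39 steps counted in this class alone the correction has a median of -14.2 kcal/mol and spans -15.4 kcal/mol to -13.5 kcal/mol in four cases of five; this step lies inside that range. With the class known, take 14.2 kcal/mol off a further step's electronic reaction energy to get the one in free energy, with a margin of 1.2 kcal/mol (how far that range reaches from its median); a margin here is on the correction alone, not on the reaction energy's own accuracy. On this step the coarser rule gives -12.7 kcal/mol against -12.0 kcal/mol computed: 0.7 kcal/mol apart, inside the coarser rule's margin of 2.0 kcal/mol. The class's rule yields 2.4 kcal/mol less 14.2 kcal/mol, that is -11.8 kcal/mol, and leaves 0.2 kcal/mol to the computed -12.0 kcal/mol: inside the class's margin of 1.2 kcal/mol; the nearer estimate is the class's.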